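I start with what is drawn. One molecule is `C[CH:9]=[O:8]`: C9 is a carbonyl carbon, doubly bonded to O8, with a methyl group and one hydrogen on it. The other is `C[NH:5][NH2:1]`: N5 carries a methyl group and H5, and its neighbour N1 carries H1 and one further hydrogen. The two nitrogens are joined by a single bond.

Now the products, `[H]/[N:1]=[N:5]\C` and `C[CH2:9][OH:8]`. I list the changes. H5-C9 forms. H1-O8 forms. N5-H5 breaks. N1-H1 breaks. N5-N1 rises to a double bond. C9-O8 drops to a single bond. So two hydrogens leave neighbouring nitrogens and land on the two ends of the carbonyl group. I count the atoms involved: N1, N5, H5, C9, O8, H1. That closes a ring of six atoms.

What is open? Do both hydrogens move in a single event? I check the shape of the path: the path runs in one stage.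

How are the four bonds stretched at the saddle point? The geometry shows H5-C9 at 1.27 Å and H1-O8 at 1.31 Å and N5-H5 at 1.40 Å and N1-H1 at 1.17 Å at the transition state. For scale I take the two breaking bonds at their starting point, N5-H5 measuring 1.02 Å at the reactant end of the path and N1-H1 measuring 1.02 Å.

Are the two transfers equally advanced? I look at the breaking pair: at the transition state N1-H1 is less advanced than N5-H5. I look at the forming pair: at the transition state H1-O8 is less advanced than H5-C9. Within the transfer of H5, at the transition state N5-H5 and H5-C9 are about equally far along. Within the transfer of H1, at the transition state N1-H1 and H1-O8 are about equally far along.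

Have the two heavy-atom bonds of the ring responded? The bond orders give N5-N1 with a Wiberg bond order (IAO basis) of 1.42 at the transition state and C9-O8 with a Wiberg bond order (IAO basis) of 1.27.

Where does the saddle point lie overall? The calculation gives a mean progress of 51% over the four forming and breaking bonds (by Wiberg bond order), and the transition state is central.

Only now the energies. All of this is B3LYP-D3(BJ)/def2-SVP in the gas phase. What does the climb cost? This level gives a barrier of 30.1 kcal/mol in electronic energy above the separated molecules. Where does the step end? It gives a reaction energy of 10.0 kcal/mol in electronic energy. This step's barrier is better taken from ωB97M-V/def2-TZVP, which on the same geometries gives 42.7 kcal/mol.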